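In `[CH:7]#[N+:5][NH-:8].CN(c1ccccc1)[C:1]#[N:2]>>CN(c1ccccc1)[c:1]1[nH:8][n:5][cH:7][n:2]1`, C7-N2 and N8-C1 have to be made: what does each reacting atom carry, and what barrier does the step have? The step drawn here, read from left to right, is a 1,3-dipolar cycloaddition of a nitrile imine to a cyano group. The nitrile imine is `[CH:7]#[N+:5][NH-:8]`, a chain of three heavy atoms, C7, N5 and N8. C7 is its terminal carbon, carries one hydrogen and is triply bonded to N5. N5 bears the formal positive charge and is singly bonded to N8, which bears the formal negative charge and one hydrogen. The partner is `CN([C:1]#[N:2])c1ccccc1`. Its cyano group is the triple bond between C1 and N2; C1 is attached to an amine nitrogen that carries a methyl group and a phenyl group, and N2 is the terminal atom with no substituent. The triple bonds C7-N5 and N2-C1 become ring bonds. The product `CN(c1ccccc1)[c:1]1[n:2][cH:7][n:5][nH:8]1` is a neutral five-membered ring of C1, N2, C7, N5 and N8, in which C1 bears the amine nitrogen, and C7 and N8 each bear one hydrogen. Both barriers are electronic energies in the gas phase, counted from the separated molecules, on geometries from B3LYP-D3(BJ)/def2-SVP. -2.3 kcal/mol: by so much this step's barrier moves from M06-2X/def2-TZVP, 11.8 kcal/mol, to ωB97M-V/def2-TZVP, 9.5 kcal/mol. Computed alike, 48 steps of its class show a median move of -2.0 kcal/mol; eight of ten of those steps lie between -2.4 kcal/mol and -1.4 kcal/mol: this step lies inside that span. On a next step computed alike the M06-2X/def2-TZVP barrier and the class's median together estimate the barrier that ωB97M-V/def2-TZVP would give, allowance 0.6 kcal/mol: it held in eight of ten or more of these steps. The bare distance between this step's two barriers is 2.3 kcal/mol; after the median is added the sum, 9.8 kcal/mol, stands 0.3 kcal/mol away, within the allowance. This step is one of the 48 steps counted.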